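A: Read the drawing of `[N:4](=[CH2:2])[CH:3]1[O:6][CH:7]1[CH3:8]`. An epoxide ring of C3, O6 and C7 carries two groups: the imine nitrogen N4 sits on C3, and the methyl group C8 sits on C7. N4 is doubly bonded to the methylene carbon C2.

B: And the product?

A: `[N:4](/[CH2:2][CH3:8])=[CH:3]/[CH:7]=[O:6]`. C8 is bonded to C2 there, giving an ethyl group on N4. C3 is doubly bonded to N4, and C7 is an aldehyde carbon.

B: Then list the changes for me.

A: C2-C8 forms. C8-C7 breaks. C3-O6 breaks, and the three-membered ring is gone. C7-O6 rises to a double bond, C3-N4 rises to a double bond, and C2-N4 drops to a single bond.

B: Six reacting atoms, then: C2, N4, C3, O6, C7 and C8. What would one expect of the saddle point from the drawings alone?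

A: The forecaster reasoned that a methyl group has no lone pair or pi system to bridge with. It reasoned that the oxygen should help, pushing the methyl off C7 as the carbonyl develops. The forecaster expected the ring-opening bond to be further along than the bond between methyl and C7. It expected the ring-opening bond to be stretched to a mostly broken distance, and it guessed that the methyl bond would be stretched further in absolute length.

B: What are the lengths?

A: The calculation gives 2.23 Å for C2-C8 and 1.90 Å for C8-C7 and 2.24 Å for C3-O6 at the transition state.

B: How do the two breaking bonds stand against the forecast?

A: On the methyl bond: the forecast of 2.15 Å for C8-C7 was 0.25 Å too long. On the ring bond: the forecast of 2.05 Å for C3-O6 was 0.19 Å too short.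

B: Lengths of unlike bonds are hard to set side by side. What do the bond orders say?

A: A word on definitions: charges are IAO charges and bond orders are Wiberg bond orders in the IAO basis, at B3LYP-D3(BJ)/def2-SVP on the data set's geometries. On the ring bond, C3-O6 has made 88% of its change in bond order at the transition state. On the methyl bond, C8-C7 has made 44% of its change in bond order.

B: And the comparison of these two breaking bonds?

A: On that pair: the blind forecast that C3-O6 would be further along than C8-C7 at the transition state holds: at the transition state, C3-O6 is further along than C8-C7.

B: The new bond to C2?

A: The calculation gives a C2-C8 bond order of 0.35 at the transition state, and at the transition state, C2-C8 is less advanced than C3-O6.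

B: Has the carbonyl developed at C7, and the new imine at C3?

A: The calculation gives a C7-O6 bond order of 1.47 at the transition state and a C3-N4 bond order of 1.80.

B: Where does the saddle point sit between the two sides?

A: By the bond orders, on average the three forming and breaking bonds stand at 56% of their change in bond order, and the transition state is central.

B: Now the energies. What did the forecaster think of the cost?

A: The forecaster judged that moving a saturated group between two carbons separated by C3 and N4 should be costly. It expected the barrier to lie above typical pericyclic values.

B: By which convention do we count?

A: Here energies are given in electronic energy at B3LYP-D3/TZVP in the gas phase, unless something else is named, and a barrier is counted from the reactant as the data set optimised it on its own. The energies are the RGD1 data set's own, at B3LYP-D3/TZVP; the set assigned the saddle point to this reaction with a trained classifier and reports no path followed from it at a DFT level; bond orders and charges are ours, at B3LYP-D3(BJ)/def2-SVP on the data set's geometries.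

B: How high, then?

A: The calculation gives a 62.4 kcal/mol barrier in electronic energy at B3LYP-D3/TZVP in the gas phase (above the reactant as the data set optimised it on its own). On the barrier: the blind forecast of 58.0 kcal/mol for the barrier in electronic energy at B3LYP-D3/TZVP in the gas phase (above the reactant as the data set optimised it on its own) was 4.4 kcal/mol too low.

B: How do the two sides compare?

A: The calculation gives a reaction energy of -17.0 kcal/mol in electronic energy at B3LYP-D3/TZVP in the gas phase (between the molecules of the two sides, each as the data set optimised it on its own).

B: And the way back?

A: For the back reaction the calculation gives a reverse barrier of 79.4 kcal/mol in electronic energy at B3LYP-D3/TZVP in the gas phase (above the product as the data set optimised it on its own).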